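Start with the groups next to the metal, and keep the whole step in view as you read them: `Cc1ccc([C:8](CSC(=S)SCCc2ccccc2)=[O:5])cc1.[MnH:7]<-1<-2(<-[C-]#[O+])(<-[C-]#[O+])<-[P:2](CC[NH:3]1CC[P:6]2(C(C)C)C(C)C)(C(C)C)C(C)C>>Cc1ccc([C@H:8](CSC(=S)SCCc2ccccc2)[O-:5])cc1.[Mn+:7]<-1<-2(<-[NH:3](CC[P:6]1(C(C)C)C(C)C)CC[P:2]2(C(C)C)C(C)C)(<-[C-]#[O+])<-[C-]#[O+]`. At the start Mn7 bears two carbon monoxide ligands and an amine pincer with two diisopropylphosphino arms. Look at how the pincer is built. N3 sits in the middle and carries H3, and an ethylene bridge links it to each phosphorus, P2 on one side and P6 on the other. Each bridge closes a five-membered ring through Mn7. What else sits on the metal? H7 does, as a single atom bonded to Mn7.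

Now turn to the partner. It is a ketone, with C8 bonded to O5, to a methylphenyl ring and to a methylene that leads to a trithiocarbonate ester with a phenylethyl end. Which atoms move? In the drawing C8-H7 forms, and Mn7-H7 breaks. What happens here is a hydride transfer from manganese to a carbonyl carbon, which gives an ion pair. In the end drawing, C8 is a stereocentre carrying the former H7, O5 bears the negative charge and Mn7 bears the positive one, with N3, P2, P6 and both carbonyl ligands still in place. The drawing leaves several questions open, and you can take them one at a time. The neural network potential OrbMol v2 provided both energies and geometries. Which spin state applies? All three points were computed as singlets. How do the partners lie at the start? At the start the two molecules form a single complex. What lengths can you take from the two ends of the step? No bond lengths are given for the start and the end, as too few were checked.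

How far has H7 travelled between its two partners? Mn7-H7 is 1.74 Å at the saddle, and C8-H7 is 1.64 Å in the transition structure. What is the angle at the moving atom? At the transition state the angle Mn7-H7-C8 comes to 144°. What about the ketone and the amine? O5-C8 is 1.25 Å in the transition structure, and O5···H3 is 2.08 Å at the saddle. At the saddle point N3-H3 is 1.02 Å. And how does the pincer hold the metal? Mn7-N3 is 2.13 Å at the saddle. At the saddle point Mn7-P2 comes to 2.33 Å, and Mn7-P6 is 2.27 Å at the transition state.

What keeps the two fragments together at the end? The step ends at an ion pair, in which O5 is held by H3 on N3. Does H7 part from the metal entirely? At the end H7 still bridges to Mn7, though no bond is drawn.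

Now for the energies. OrbMol v2 was fitted to ωB97M-V/def2-TZVPD, and a small network taught at that level on similar steps corrected its electronic energies. Electronic energies hold no zero-point energy, while a hydrogen moves in this step. Counting starts at the first minimum, in gas-phase electronic energy. On that scale, the path passes through a saddle point 10.9 kcal/mol above the start. A single arrangement and conformer of the partners was followed, and a lower one may exist. And where does the path finish? The step ends 4.2 kcal/mol above its start.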